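What actually changes, atom by atom, when this nitrone meets this cyano compound?

Start with the ring of atoms in which the bonds change, and take it from the reaction as drawn: `C/[CH:3]=[N+:8](/C)[O-:5].O=S(=O)(c1ccc(Cl)cc1)[C:6]#[N:9]>>C[C@@H:3]1[N:8](C)[O:5][C:6](S(=O)(=O)c2ccc(Cl)cc2)=[N:9]1`. As drawn, from left to right, this step is a 1,3-dipolar cycloaddition of a nitrone to a cyano group.

The left side holds two molecules. In the nitrone, C3 is double-bonded to N8, N8 bears a formal plus charge, and O5 bears a formal minus charge. C3 carries a methyl group and one hydrogen, and N8 carries a second methyl group. In the other molecule, C6 is triple-bonded to N9, the nitrogen at the end of the cyano group. C6 also carries a sulfonyl group, whose sulfur holds two oxygens and a phenyl ring with a chlorine para to the sulfur.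

The right side holds one molecule, built on a five-membered ring of two carbons, two nitrogens and one oxygen, running C3, N8, O5, C6, N9. Two bonds are new on this side. C3-N9 forms between the carbon end of the nitrone and the nitrogen of the cyano group, and O5-C6 forms between the oxygen end of the nitrone and the carbon of the cyano group. As drawn, no bond is lost outright. C3-N8 drops to a single bond, and N9-C6 drops to a double bond. The formal charges on N8 and O5 are gone from the drawing. C3 is now a stereocentre, drawn in one configuration.

In this class two molecules become one; both reaction energies are taken between the separate, relaxed molecules of the two sides, the reactant side's energy being taken off the product side's; geometries, harmonic frequencies and energies are all computed at B3LYP-D3(BJ)/def2-SVP in the gas phase; ideal gases, 1 atm for each species, 298.15 K: so the free energies are defined; the entropy term is the step's change of entropy times minus the temperature, and entropy that is lost gives that term a plus sign. This step has an electronic reaction energy of -32.6 kcal/mol; in free energy it stands at -15.9 kcal/mol: a correction of +16.7 kcal/mol. Two molecules end as one, so free motion has turned into vibration: the entropy term alone comes to +14.1 kcal/mol; the rest of the correction, +2.6 kcal/mol, is zero-point energy and thermal enthalpy. Leaving the class aside and counting all 30,148 computed steps in which two molecules become one, none larger than 28 non-hydrogen atoms, +18.1 kcal/mol is the median correction, and from +16.0 kcal/mol to +19.8 kcal/mol lie four in five; where no class is known, the rule by the count of molecules serves: add 18.1 kcal/mol to the electronic reaction energy and keep a margin of 2.1 kcal/mol. That margin comes from the classes counted, most of them cycloadditions, and does not hold for every class: many steps that join two molecules add only about 15 kcal/mol. Narrowed to this class (69 counted steps) the median correction is +16.5 kcal/mol and four in five fall between +15.8 kcal/mol and +17.2 kcal/mol; this step lies inside that range. For a further step of the class: add 16.5 kcal/mol to its electronic reaction energy to obtain the one in free energy; margin 0.7 kcal/mol, which is that range's greatest distance from the median and holds at least four in five of the counted corrections; neither margin says how accurate a reaction energy is at this level: each measures the spread of the correction. On this step, by the count of molecules alone, -32.6 kcal/mol plus 18.1 kcal/mol gives -14.5 kcal/mol, which lies 1.4 kcal/mol from the computed -15.9 kcal/mol: inside the count's margin of 2.1 kcal/mol. By the class's median, -32.6 kcal/mol plus 16.5 kcal/mol, the estimate for this step is -16.1 kcal/mol: a gap of 0.2 kcal/mol to the computed -15.9 kcal/mol, inside the class's margin of 0.7 kcal/mol; the nearer estimate is the class's.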